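`C/[N+:1]([CH2-:7])=[CH:4]/C#N.C[C:3](C#N)=[CH2:2]`

One swap only: the group on C3 of the alkene is cyano in one reaction and formyl in the other. The cyano member joins `[CH2-]/[N+](C)=C\C#N` to `C=C(C)C#N`, and the formyl member joins the same molecule to `C=C(C)C=O`. With labels, the two reactions are `C/[N+:1]([CH2-:7])=[CH:4]/C#N.C[C:3](C#N)=[CH2:2]>>C[N:1]1[CH2:7][CH2:2][C@:3](C)(C#N)[C@@H:4]1C#N` and `C/[N+:1]([CH2-:7])=[CH:4]/C#N.C[C:3](C=O)=[CH2:2]>>C[N:1]1[CH2:7][CH2:2][C@:3](C)(C=O)[C@@H:4]1C#N`.

Reading the structures: C3 carries a methyl group and the varied group, and C2 is the bare methylene end. C4 carries a cyano group in both members, and that group stays put. C4-C3 forms, C7-C2 forms, and C3-C2 and N1-C4 each drop to a single bond. The product is a five-membered ring, `C[N:1]1[CH2:7][CH2:2][C@:3](C)(C#N)[C@@H:4]1C#N` for cyano and `C[N:1]1[CH2:7][CH2:2][C@:3](C)(C=O)[C@@H:4]1C#N` for formyl. The varied group therefore sits directly on an atom that gains a bond, and C2 is its neighbour.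

Open questions. What does the swap do to the barrier? Does the bond at C3 look different at the transition state? Does C7-C2, one atom along, respond at all? Where does the step end?

Energies now. What follows is electronic energy at ωB97M-V/def2-TZVP on geometries from B3LYP-D3(BJ)/def2-SVP in the gas phase wherever nothing else is named, with each barrier counted from the separated molecules. Each member's transition state is the exo one; the endo paths are not compared here. For the swap itself, from the formyl member to the cyano member the barrier in electronic energy above the separated molecules at ωB97M-V/def2-TZVP//B3LYP-D3(BJ)/def2-SVP in the gas phase goes up by 2.2 kcal/mol, from 2.8 kcal/mol to 5.0 kcal/mol.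

On to the transition states, one bond at a time. Bond orders are Wiberg bond orders in the IAO basis, at B3LYP-D3(BJ)/def2-SVP. The group stands on C3. The bond to look at now is C4-C3. In the optimised structures, C4-C3 at the transition state of the formyl member, 2.67 Å, is shorter than that bond at the transition state of the cyano member, 2.75 Å.

Then comes C7-C2 at the methylene end, along with how far the two forming bonds have come and how evenly. Here the two members are about the same in the C7-C2 distance, the mean share of their change in bond order that the two forming bonds have made and the synchronicity, all at the transition state.

How do the two distances stand within each member? C7-C2 at the transition state of the formyl member, 2.22 Å, is shorter than C4-C3, 2.67 Å. C7-C2 at the transition state of the cyano member, 2.24 Å, is shorter than C4-C3, 2.75 Å.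

Where on the path do these saddle points sit? In the calculation, the transition state is early in both members.

Now the end of the step. The reaction energy in electronic energy between the separate, relaxed molecules of the two sides at ωB97M-V/def2-TZVP//B3LYP-D3(BJ)/def2-SVP in the gas phase for the formyl member, -58.5 kcal/mol, is higher than that for the cyano member, -59.9 kcal/mol.

A second pair of barriers can stand beside the first pair. The barrier in electronic energy above the separated molecules at B3LYP-D3(BJ)/def2-SVP in the gas phase for the cyano member, 0.1 kcal/mol, is higher than that for the formyl member, -1.7 kcal/mol.

Does the C4-C3 distance at the transition state go along with the barrier in this pair?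

In this pair the lower barrier in electronic energy above the separated molecules at ωB97M-V/def2-TZVP//B3LYP-D3(BJ)/def2-SVP in the gas phase goes with the shorter C4-C3 distance at the transition state.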